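`[CH2:2]=[N+:4]=[N-:6].CC(C)(C)O[CH:1]=[C:8](C)C`

We begin with what stays the same in both reactions: the diazomethane, `C=[N+]=[N-]`, and the alkene carbon C8, which carries two methyl groups in each case. On the board we draw the tert-butoxy member as `[CH2:2]=[N+:4]=[N-:6].CC(C)(C)O[CH:1]=[C:8](C)C>>CC(C)(C)O[C@H:1]1[CH2:2][N:4]=[N:6][C:8]1(C)C` and the cyclopentyl member as `[CH2:2]=[N+:4]=[N-:6].C[C:8](C)=[CH:1]C1CCCC1>>C[C:8]1(C)[N:6]=[N:4][CH2:2][C@H:1]1C1CCCC1`. In each, two bonds form, C2-C1 and N6-C8, and the atoms C1, C2, N4, N6 and C8 close a ring of five atoms.

The one change is the group on C1: a tert-butoxy group joined through its oxygen in one member, a cyclopentyl group joined through a ring carbon in the other. C1 gains a bond in this step: the varied group sits directly on a reacting atom. What does the swap do to the barrier? Does C2-C1, forming at that very carbon, look any different at the transition state? And does anything show up at N6-C8, on the other alkene carbon?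

Unless something else is named, barriers are counted from the separated molecules and given in electronic energy, in the gas phase, at ωB97M-V/def2-TZVP//B3LYP-D3(BJ)/def2-SVP. For the barrier itself, from the tert-butoxy member to the cyclopentyl member the barrier in electronic energy above the separated molecules at ωB97M-V/def2-TZVP//B3LYP-D3(BJ)/def2-SVP in the gas phase goes down by 2.0 kcal/mol, from 20.9 kcal/mol to 18.9 kcal/mol.

We turn to the two transition states and take the bonds one at a time. By bond order is meant the Wiberg bond order in the IAO basis, at B3LYP-D3(BJ)/def2-SVP. The transition state is early in both members. The group stands on C1. The bond to ask about next is C2-C1. C2-C1 at the transition state of the tert-butoxy member, 2.22 Å, is shorter than that bond at the transition state of the cyclopentyl member, 2.27 Å. Then we walk over to N6-C8, the bond forming at the carbon with the two methyl groups, and ask how far each new bond has come. The two members are about the same in the N6-C8 distance, the share of its change in bond order that C2-C1 has made and the share of its change in bond order that N6-C8 has made, all at the transition state.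

Where does the step end? On the way to the product, C1-C8 drops to a single bond and C2-N4 drops to a single bond. The reaction energy in electronic energy between the separate, relaxed molecules of the two sides at ωB97M-V/def2-TZVP//B3LYP-D3(BJ)/def2-SVP in the gas phase for the cyclopentyl member, -40.1 kcal/mol, is lower than that for the tert-butoxy member, -37.6 kcal/mol. We close with the same two barriers from the method that gave the geometries. The barrier in electronic energy above the separated molecules at B3LYP-D3(BJ)/def2-SVP in the gas phase for the cyclopentyl member, 15.2 kcal/mol, is lower than that for the tert-butoxy member, 17.4 kcal/mol.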